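`COC(C[N+:2]([B-:8](F)(F)[CH2:7][CH:9]=[CH2:3])=[CH2:1])OC`

On the left of the drawing, B8 carries two fluorine atoms and an allyl group bonded through its C7 end, and B8 is also bonded to N2. N2 carries C1, a methylene end joined to it by a double bond, and a two-carbon chain that ends in a dimethyl acetal. C9 is the middle carbon of the allyl group and C3 its outer methylene end. Boron bears the formal minus charge and nitrogen the formal plus. The step as drawn is `COC(C[N+:2]([B-:8](F)(F)[CH2:7][CH:9]=[CH2:3])=[CH2:1])OC>>COC(C[N:2]([B:8](F)F)[CH2:1][CH2:3][CH:9]=[CH2:7])OC`. The step drawn here, read from left to right, is a transfer of the allyl group from boron to the imine carbon within the adduct of an allylborane with an imine, over a ring of six, giving an aminoborane.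

C3-C1 forms and C7-B8 breaks. C3-C9 drops to a single bond, C9-C7 rises to a double bond and N2-C1 drops to a single bond. So the allyl group reaches C1 through C3, the end that was not on boron. On the right, B8 keeps its two fluorine atoms and N2, and both formal charges are gone. The chain on N2 now runs C1, C3, C9, C7 and ends in a double bond, and the acetal has not been touched.

What the drawing leaves open is how high the climb is, where on the way the transition state lies, and how the bond changes are timed against each other. Here the level is B3LYP-D3(BJ)/def2-SVP in the gas phase, energies are told in electronic energy and a barrier is measured from the minimum at the reactant end of the path, save where something else is named. Bond orders are Wiberg bond orders in the IAO basis.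

Where does the transition state lie? The transition state is reached at 49% of the stretch of the path in which the bonds change. At that place the atoms to look at are C3 and C1, and C7 and B8. 49% of the way along the stretch of the path in which the bonds change, the electronic energy at B3LYP-D3(BJ)/def2-SVP in the gas phase lies 10.9 kcal/mol above the minimum at the reactant end of the path; C3-C1 measures 2.13 Å (bond order 0.43), C7-B8 measures 1.89 Å (0.53). The calculation puts the climb at a 10.9 kcal/mol barrier at B3LYP-D3(BJ)/def2-SVP in the gas phase, in electronic energy, above the minimum at the reactant end of the path. Beside it stands a 15.3 kcal/mol barrier at ωB97M-V/def2-TZVP//B3LYP-D3(BJ)/def2-SVP in the gas phase, in electronic energy, above the minimum at the reactant end of the path.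

How far have the forming and breaking bonds come at that saddle point? The two forming and breaking bonds have made 41% of their change in bond order at the transition state, on average: by that measure (under 40% early, over 60% late) it is central; where it lies on the way, in per cent of the stretch, is another measure. The atoms C3, C9, C7, B8, N2 and C1 form a ring of six at the transition state, and its shape is a boat: they lie roughly as in the boat form of cyclohexane, not as in its chair form.

Along the path the bonds change in one stage. Do C3-C1 and C7-B8 change together, or one after the other? Along the path C3-C1 and C7-B8 change together. Taken bond by bond, C3-C1 has made half of its change by 52% of the stretch of the path in which the bonds change, and C7-B8 has made half of its change by 55% of that stretch.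

Then take C3 and C1, and C7 and B8, once more. 99% of the way along the stretch of the path in which the bonds change, the electronic energy at B3LYP-D3(BJ)/def2-SVP in the gas phase lies 15.5 kcal/mol below the minimum at the reactant end of the path; C3-C1 measures 1.59 Å (bond order 0.95), C7-B8 measures 2.57 Å (0.05). At 99% of that stretch the path is not yet at its end: the energy there lies 9.2 kcal/mol above the minimum at the product end of the path. The step has a -24.7 kcal/mol reaction energy at B3LYP-D3(BJ)/def2-SVP in the gas phase, in electronic energy, between the minima at the two ends of the path.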